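Does the chlorine-bearing carbon of `C#CCl` bond to carbon or to nitrogen when it meets `CC#[N+][N-]c1ccccc1`?

Read the two structures atom by atom. In `C[C:2]#[N+:6][N-:3]c1ccccc1` a methyl group stands on C2, C2 is triple-bonded to N6, and N6 is bonded to N3, which carries a phenyl ring. N6 is drawn with a plus sign and N3 with a minus sign. The outer atoms of this chain, C2 and N3, are the two that take up new bonds. The alkyne `Cl[C:8]#[CH:4]` offers two carbons joined by a triple bond: C8, which holds the chlorine, and C4, which holds a hydrogen.

Two pairings are open. On the substituted carbon at carbon path, C2-C8 and N3-C4 are the new bonds, as drawn in `C[C:2]#[N+:6][N-:3]c1ccccc1.Cl[C:8]#[CH:4]>>C[c:2]1[n:6][n:3](-c2ccccc2)[cH:4][c:8]1Cl`. Chlorine then stands on the ring carbon bonded to C2, in `C[c:2]1[n:6][n:3](-c2ccccc2)[cH:4][c:8]1Cl`. On the substituted carbon at nitrogen path the pairing turns round: C2-C4 and N3-C8 are the new bonds, as drawn in `C[C:2]#[N+:6][N-:3]c1ccccc1.Cl[C:8]#[CH:4]>>C[c:2]1[n:6][n:3](-c2ccccc2)[c:8](Cl)[cH:4]1`. Chlorine then stands on the ring carbon bonded to N3, in `Cc1cc(Cl)n(-c2ccccc2)n1`. Each product holds a five-membered ring with its two nitrogens bonded to each other, and the two drawings differ only in the place of the chlorine.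

Each pairing raises its own questions. How do the two new bonds stand at the saddle point? How high does that saddle point lie? And where, if anywhere, do the two saddle points part?

Take the new bonds path by path, with one convention in place: the charges are IAO charges and the bond orders are of Wiberg's kind, in the IAO basis, at B3LYP-D3(BJ)/def2-SVP. Does one bond of the first pairing run ahead of the other? At the transition state of the substituted carbon at carbon path, C2-C8 and N3-C4 are about equally far along.

The second pairing gets the same question. C2-C4 and N3-C8 are about equally far along at the transition state of the substituted carbon at nitrogen path.

Where on the way from the separated molecules to the ring do these saddle points stand? The transition state is early in both paths.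

Now the heights, for which energies are needed. Here energies are given in electronic energy at ωB97M-V/def2-TZVP//B3LYP-D3(BJ)/def2-SVP in the gas phase and a barrier is counted from the separated molecules, unless something else is named. Both paths set out from the same two molecules, and their saddle points can be read against each other directly. The barrier in electronic energy above the separated molecules at ωB97M-V/def2-TZVP//B3LYP-D3(BJ)/def2-SVP in the gas phase on the substituted carbon at carbon path, 7.2 kcal/mol, and that on the substituted carbon at nitrogen path, 7.4 kcal/mol, are about the same.

How wide is the space between these two barriers? In the calculation, the barrier in electronic energy above the separated molecules at ωB97M-V/def2-TZVP//B3LYP-D3(BJ)/def2-SVP in the gas phase of the substituted carbon at nitrogen path and that of the substituted carbon at carbon path lie 0.2 kcal/mol apart, which counts as about the same.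

Does a gap of that width single out one pairing? The substituted carbon at carbon path and the substituted carbon at nitrogen path lie too close to name a winner.

What of the saddle points themselves, looked at side by side? The two paths are about the same in the mean share of their change in bond order that the two forming bonds have made, the charge on C2, the charge on N3 and the synchronicity, all at the transition state.

That leaves the two alkyne carbons, whose roles are swapped between the pairings. Their charges at each saddle point can be set out directly. The first pairing has C8 with a charge of -0.14 e at the transition state of the substituted carbon at carbon path and C4 with a charge of -0.21 e. The second pairing has C8 with a charge of -0.10 e at the transition state of the substituted carbon at nitrogen path and C4 with a charge of -0.26 e.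

The two rings at the end of the paths differ in the position of one chlorine atom. Do they differ in energy as well? The reaction energy in electronic energy between the separate, relaxed molecules of the two sides at ωB97M-V/def2-TZVP//B3LYP-D3(BJ)/def2-SVP in the gas phase on the substituted carbon at nitrogen path, -112.8 kcal/mol, is higher than that on the substituted carbon at carbon path, -115.0 kcal/mol.

One question remains: what do the two barriers come to at the level that supplied the geometries? The barrier in electronic energy above the separated molecules at B3LYP-D3(BJ)/def2-SVP in the gas phase on the substituted carbon at carbon path, 3.9 kcal/mol, and that on the substituted carbon at nitrogen path, 3.8 kcal/mol, are about the same.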